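`COC(OC)[n:8]1[n:1][n:7][c:3](-c2ccccc2)[n:6]1`

C3-N7 and N8-N1 are the two bonds that have to be broken in `COC(OC)[n:8]1[n:1][n:7][c:3](-c2ccccc2)[n:6]1>>COC(OC)[N-:8][N+:6]#[C:3]c1ccccc1.[N:1]#[N:7]`. As drawn, from left to right, this step is a loss of dinitrogen from a 2-substituted tetrazole to a nitrile imine. The reactant `COC(OC)[n:8]1[n:1][n:7][c:3](-c2ccccc2)[n:6]1` has a ring of five atoms, four nitrogens and one carbon, and it is drawn with no formal charge. Going round that ring, the atoms stand in the sequence N8, N1, N7, C3, N6. C3, the ring's one carbon, bears a phenyl group. N8 bears a dimethoxymethyl group, whose carbon carries two methoxy groups and a hydrogen. N1, N7 and N6 bear no substituent. The two bonds that break lie on either side of the pair N1 and N7: C3-N7 joins that pair to the ring's carbon, and N8-N1 joins it to the substituted nitrogen. Those two nitrogens make up one product, dinitrogen, `[N:1]#[N:7]`, in which N1-N7 is drawn as a triple bond. The other product, `COC([N-:8][N+:6]#[C:3]c1ccccc1)OC`, is an open chain with N8, N6 and C3 in a row. In that chain N8 has a formal negative charge and N6 a formal positive charge, and C3-N6 is drawn as a triple bond. Barriers are told in electronic energy, at B3LYP-D3(BJ)/def2-SVP; every structure stays as optimised in the gas phase; a solvent model changes the energy alone; each barrier stands above the reactant at its lowest located minimum. In a conductor-like polarizable continuum model of acetonitrile this step's barrier is 42.0 kcal/mol; in the SMD (solvation model based on density) continuum model of acetonitrile it is 43.2 kcal/mol; the shift with the change of model is +1.2 kcal/mol. In the class as counted, 274 steps, the median of the shifts is +1.1 kcal/mol, and +0.7 kcal/mol to +1.3 kcal/mol is the span of eight in ten; this step belongs to those counted and lies within that span. With a further step of the class in view, add 1.1 kcal/mol to the value in the conductor-like model of acetonitrile, and the result estimates that step's barrier in the SMD model of acetonitrile; that estimate has a margin of 0.4 kcal/mol, the span's greatest distance from the median; the margin tells how well the one model's barrier can stand in for the other's, nothing on either model's accuracy. With this step's own numbers the rule reads 42.0 kcal/mol plus 1.1 kcal/mol, or 43.1 kcal/mol; the barrier computed in the SMD model of acetonitrile is 43.2 kcal/mol; the two lie 0.1 kcal/mol apart, inside the margin; had nothing been added, 1.2 kcal/mol would lie between the two.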